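Start with the two molecules as drawn. In `C/[N:3]=[N+:7](\C)[N-:8]C(=O)C(F)(F)F` three nitrogens stand in a row: N3, N7 and N8. N3 carries a methyl group and is joined by a double bond to N7. N7, the middle atom, carries the second methyl group and a formal positive charge. N8 carries the formal negative charge and, directly on it, a trifluoroacetyl group, whose carbonyl carbon bears the trifluoromethyl group. The other molecule, `COC[CH:2]=[CH2:1]`, has a terminal double bond: C1 is a methylene end with two hydrogens, and C2 bears one hydrogen and the methoxymethyl group, whose ether oxygen stands one carbon away from C2.

The step as a whole is drawn as `C/[N:3]=[N+:7](\C)[N-:8]C(=O)C(F)(F)F.COC[CH:2]=[CH2:1]>>COC[C@H:2]1[N:8](C(=O)C(F)(F)F)[N:7](C)[N:3](C)[CH2:1]1`. The step drawn here, read from left to right, is a 1,3-dipolar cycloaddition of an azimine to an alkene.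

Reading the drawing, N3 is bonded to C1 in the product and N8 to C2, so two bonds form, N3-C1 and N8-C2, and a ring of five atoms closes: C2, N8, N7, N3, C1. N3-N7 drops to a single bond, and C1-C2 drops to a single bond. The formal charges on N7 and N8 are gone in the product. The trifluoroacetyl group stays on N8, the methoxymethyl group stays on C2, and each methyl group stays on its nitrogen. The transition state of this path is the endo one.

Two conventions come in here. Energies are given in electronic energy at B3LYP-D3(BJ)/def2-SVP in the gas phase, unless something else is named, and a barrier is counted from the complex of the two partners. The bond orders are of Wiberg's kind, in the IAO basis. Along the path the bonds change in one stage.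

Now follow the path from the reactant end. Where does the transition state lie? The transition state lies at 49% of the stretch of the path in which the bonds change.

How far have the bond changes come at that point? Judged by how far the bond changes have come, the transition state is early. The bonds to read there are N3-C1 and N8-C2. 49% into the stretch of the path in which the bonds change, the electronic energy at B3LYP-D3(BJ)/def2-SVP in the gas phase stands at 13.6 kcal/mol above the complex of the two partners; N3-C1 is 2.08 Å long (bond order 0.42), N8-C2 is 2.15 Å long (0.34).

How high is the saddle point? The climb comes out in the calculation as a barrier of 13.6 kcal/mol in electronic energy above the complex of the two partners at B3LYP-D3(BJ)/def2-SVP in the gas phase. Right beside it stands a barrier of 17.2 kcal/mol in electronic energy above the complex of the two partners at ωB97M-V/def2-TZVP//B3LYP-D3(BJ)/def2-SVP in the gas phase.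

On the far side of the saddle point, where do N3 and C1, and N8 and C2, stand? 97% into the stretch of the path in which the bonds change, the electronic energy at B3LYP-D3(BJ)/def2-SVP in the gas phase stands at 15.6 kcal/mol below the complex of the two partners; N3-C1 is 1.53 Å long (bond order 0.95), N8-C2 is 1.62 Å long (0.86). At 97% of that stretch the path is not yet at its end: the energy there lies 17.6 kcal/mol above the minimum at the product end of the path. The calculation gives a reaction energy of -33.2 kcal/mol in electronic energy between the minima at the two ends of the path at B3LYP-D3(BJ)/def2-SVP in the gas phase.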